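How far does the barrier of this step depend on the calculation behind it: `C[C@:5]1(c2cccc(Cl)c2)[CH2:9][C:1](=O)[O:4]1>>C[C:5](c1cccc(Cl)c1)=[O:4].O=[C:1]=[CH2:9]`?

Two bonds have to break, C9-C5 and O4-C1, and two bonds that stay, C9-C1 and C5-O4, each rise to a double bond. No bond forms between atoms that were apart. The step drawn here, read from left to right, is a [2+2] cycloreversion of a beta-lactone to a ketene and a carbonyl compound.

Start with the reactant, `C[C@:5]1(c2cccc(Cl)c2)[CH2:9][C:1](=O)[O:4]1`. It holds a four-membered ring, and going round that ring you meet C5, C9, C1 and O4, with O4 joined back to C5. C1 carries a doubly bonded oxygen outside the ring and a single bond to O4, and the ring is a cyclic ester. C9 is a methylene carbon, joined to C5 and C1 and bearing two hydrogens. O4 has no substituent beyond its two ring bonds. C5 carries four different groups: O4, C9, a methyl group and an aryl ring, which is a phenyl ring with a chlorine meta to the point of attachment. C5 is drawn as a stereocentre with one defined configuration. No bond of the methyl group, the aryl ring or its chlorine changes.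

Breaking the two ring bonds divides the ring into two fragments, one with C5 and O4, the other with C1 and C9. In the ketone `C[C:5](=[O:4])c1cccc(Cl)c1`, C5 bears O4 as its carbonyl oxygen, beside the methyl group and the aryl ring, and the stereocentre is gone. In the ketene `[CH2:9]=[C:1]=O`, C1 bears its original oxygen and C9 by double bonds, and C9 keeps its two hydrogens.

Gas phase, electronic energies, barriers from the reactant at its lowest located minimum; the geometries come from B3LYP-D3(BJ)/def2-SVP. +6.9 kcal/mol: by so much this step's barrier moves from B3LYP-D3(BJ)/def2-SVP, 47.6 kcal/mol, to ωB97M-V/def2-TZVP, 54.5 kcal/mol. For that change the class's median is +5.4 kcal/mol over 161 steps computed alike; eight of ten lie between +3.5 kcal/mol and +7.9 kcal/mol; this step lies inside that span. The barrier at B3LYP-D3(BJ)/def2-SVP with the class's median added came within 2.5 kcal/mol of the barrier at ωB97M-V/def2-TZVP in eight of ten or more of these steps: allow for as much on a next step of the class. Held against this step: the sum, 53.0 kcal/mol, lies 1.5 kcal/mol from the barrier at ωB97M-V/def2-TZVP, 54.5 kcal/mol: inside the allowance.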